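Two bonds have to break in `CC(C)(C)[C:1]1=[C:7](c2ccncc2)[C:2](=[O:8])[C:3](=[O:9])[O:4]1>>CC(C)(C)[C:1]([C:7](c1ccncc1)=[C:2]=[O:8])=[O:4].[C-:3]#[O+:9]`: O4-C3 and C3-C2. Both of them join C3 to a ring neighbour.

As drawn, from left to right, this step is a loss of carbon monoxide from a furan-2,3-dione to an alpha-oxoketene.

What is the reactant, atom by atom? It is a five-membered ring. Its members, taken in order round the ring, are C1, C7, C2, C3 and O4. C1 and C7 carry the carbon-carbon double bond of the ring. C2 is a ketone carbon with O8 on it, C3 is the carbonyl carbon of a cyclic ester with O9 on it, and O4 is the ring oxygen that bridges C3 and C1. The two carbonyl groups stand on neighbouring ring atoms.

What has to happen at C3? This atom has three partners in the reactant: O4, C2 and O9. O4-C3 breaks, C3-C2 breaks, and C3 keeps O9 alone. C3-O9 rises to the triple bond of carbon monoxide, drawn with a formal negative charge on C3 and a formal positive charge on O9. That diatomic molecule departs as the second product.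

What becomes of the rest of the ring? It opens into a chain, O4, C1, C7, C2, with O8 still on C2. No new bond joins atoms that start apart: every other bond that changes links atoms already bonded. O4-C1 rises to a double bond, and C1 becomes a ketone carbon. C7-C1 drops to a single bond. C2-C7 rises to a double bond. C2-O8 is drawn as a double bond on both sides of the arrow, and C2 ends up with two double bonds, to C7 and to O8. That is the ketene end of the alpha-oxoketene, and C1 with O4 is its oxo end.

What sits on the reacting atoms besides? C1 bears a tert-butyl group, three methyl groups on one quaternary carbon. C7 bears a pyridine ring, joined through the ring carbon opposite its nitrogen. Both groups stay in place in the product, on C1 and on C7. The atoms of the five-membered ring carry no hydrogen.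

How many molecules stand on each side? One stands on the left and two on the right, and every atom of the reactant is found in one of the two products.

A bond's progress is the share made of its change in Wiberg bond order from end to end of the path; the energies, electronic, in the gas phase, at B3LYP-D3(BJ)/def2-SVP, count from the minimum at the reactant end of the path.

The step has a barrier of 34.0 kcal/mol and a reaction energy of +22.4 kcal/mol.

At the saddle point O4-C3 measures 2.12 Å (bond order 0.21) and C3-C2 measures 2.17 Å (bond order 0.29).

At the saddle point the two breaking bonds have come 74% of their way on the mean; its class, 158 steps computed alike, has a median of 69%, with eight of ten from 65% to 74%: this step lies at the upper edge of that span, within a point of its end.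

Cut in two at their median reaction energy, +18.8 kcal/mol, these steps part so: the less uphill half has its saddle points at a median of 67%, the other half at 72%: in this class the bonds have come less far at the saddle points of the less uphill steps; this step is of the more uphill half.

Three classes computed alike, in the order of their median reaction energies, each with that median and with the median of how far the bonds have come at its saddle points: 57 steps of the kind a 1,3-dipolar cycloaddition of an azomethine imine to an alkyne: -58.7 kcal/mol, 24%; 36 steps of the kind a transfer of two hydrogens from an amine borane to an imine: -19.1 kcal/mol, 38%; this step's own class, 158 steps: +18.8 kcal/mol, 69%.

Over the steps of this step's class the bond in O4-C3's place is the further along at the saddle point in 78 of every 100, the one in C3-C2's place in 0; in 22 the two are level or no call can be made; for this step no call can be made.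

A next step of this step's class has 5 points to allow for around the class's median: eight of ten or more of its steps keep within that; less far the less uphill that next step is.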